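The bonds to be made and broken take their names from the atom labels in `C[CH:4]=[C:6]=O.N#Cc1cccc([CH:2]=[O:9])c1>>C[C@@H:4]1[C:6](=O)[O:9][C@H:2]1c1cccc(C#N)c1`. The step drawn here, read from left to right, is a [2+2] cycloaddition of a ketene with a carbonyl compound to a beta-lactone.

On the left stand two molecules. The ketene `C[CH:4]=[C:6]=O` has a chain of three atoms joined by two double bonds, one between C4 and C6 and one between C6 and its oxygen; C4 carries a methyl group and one hydrogen. The aldehyde `N#Cc1cccc([CH:2]=[O:9])c1` has its carbonyl group, C2 double-bonded to O9, on a benzene ring, and the cyano group stands meta to it on that ring; C2 also carries one hydrogen. On the right stands one molecule, `C[C@@H:4]1[C:6](=O)[O:9][C@H:2]1c1cccc(C#N)c1`, whose new ring has four members. Two bonds are new on the product side: C4-C2 forms between the substituted end of the ketene and the aldehyde carbon, and C6-O9 forms between the central ketene carbon and the aldehyde oxygen. No bond is lost outright. C4-C6 drops to a single bond, and C2-O9 drops to a single bond. C6 is now the carbonyl carbon of the lactone, and O9 is its ring oxygen. C4 and C2 are both drawn as stereocentres with a specified configuration.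

Each reaction energy is taken between the separate, relaxed molecules of the two sides; only the level of the energy changes: the geometries are those of B3LYP-D3(BJ)/def2-SVP; the energies are electronic, in the gas phase. This step's reaction energy reads -25.1 kcal/mol at B3LYP/def2-SVP and -30.3 kcal/mol at B3LYP-D3(BJ)/def2-SVP, a shift of -5.2 kcal/mol. Within the class, over 383 counted steps, the median shift is -5.6 kcal/mol and eight of ten fall between -7.2 kcal/mol and -4.3 kcal/mol; this step, one of those counted, lies inside that span. With a further step of this class in hand, the reaction energy at B3LYP-D3(BJ)/def2-SVP is estimated as the one at B3LYP/def2-SVP less 5.6 kcal/mol, with a margin of 1.6 kcal/mol, as far as that span reaches from the median; the margin tells how well the one level can stand in for the other in this class, not how accurate either is. Worked on this step, -25.1 kcal/mol less 5.6 kcal/mol makes -30.7 kcal/mol; at B3LYP-D3(BJ)/def2-SVP the calculation gives -30.3 kcal/mol; 0.4 kcal/mol apart, inside the margin.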